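`N[C:6]1=[N:3][C:8](N)=[CH:7][CH2:1]1`

One bond has to break and none has to be made: C1-C6 breaks, and with it the ring of `N[C:6]1=[N:3][C:8](N)=[CH:7][CH2:1]1` opens to the chain `N/[C:8](=[N:3]/[C-:6]=[NH2+])[CH:7]=[CH2:1]`. In the drawn structures C1-C7 rises to a double bond, C8-C7 drops to a single bond, C8-N3 rises to a double bond, C6-N3 drops to a single bond, and the bond from C6 to its amino nitrogen rises to a double bond. C6 stays attached to N3 and to its own amino nitrogen, and in the product it carries a formal negative charge beside a positively charged nitrogen. At the saddle point the reacting atoms form a ring of five atoms.

What does it cost to pull C1 away from C6? An energy needs its convention, and here barriers are counted from the minimum at the reactant end of the path; unless something else is named they are given in electronic energy, in the gas phase, at B3LYP-D3(BJ)/def2-SVP. For the climb to the saddle point the calculation gives a barrier of 45.8 kcal/mol in electronic energy above the minimum at the reactant end of the path at B3LYP-D3(BJ)/def2-SVP in the gas phase.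

Where does the open chain lie against the ring? For the step as a whole the calculation gives a reaction energy of 40.5 kcal/mol in electronic energy between the minima at the two ends of the path at B3LYP-D3(BJ)/def2-SVP in the gas phase.

How does the number move when the level changes while the structures stay as they were optimised? The nearest change is to take the dispersion term away. The same functional then yields a barrier of 46.0 kcal/mol in electronic energy above the minimum at the reactant end of the path at B3LYP/def2-SVP//B3LYP-D3(BJ)/def2-SVP in the gas phase. As for the term itself, at B3LYP-D3(BJ)/def2-SVP, in electronic energy, the D3(BJ) dispersion term moves the barrier, counted from the minimum at the reactant end of the path, by 0.3 kcal/mol, which counts as about the same. The energy of the open chain comes out as a reaction energy of 40.3 kcal/mol in electronic energy between the minima at the two ends of the path at B3LYP/def2-SVP//B3LYP-D3(BJ)/def2-SVP in the gas phase.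

What does another functional with another basis set say? The next single point gives a barrier of 50.2 kcal/mol in electronic energy above the minimum at the reactant end of the path at M06-2X/def2-TZVP//B3LYP-D3(BJ)/def2-SVP in the gas phase. Against the starting level, going from B3LYP-D3(BJ)/def2-SVP to M06-2X/def2-TZVP//B3LYP-D3(BJ)/def2-SVP, in electronic energy in the gas phase, raises the barrier, counted from the minimum at the reactant end of the path, by 4.4 kcal/mol. For the ring opening it gives a reaction energy of 44.3 kcal/mol in electronic energy between the minima at the two ends of the path at M06-2X/def2-TZVP//B3LYP-D3(BJ)/def2-SVP in the gas phase.

And the remaining functional, in that same basis set? For the opening it gives a reaction energy of 45.4 kcal/mol in electronic energy between the minima at the two ends of the path at ωB97M-V/def2-TZVP//B3LYP-D3(BJ)/def2-SVP in the gas phase. The climb comes out as a barrier of 50.5 kcal/mol in electronic energy above the minimum at the reactant end of the path at ωB97M-V/def2-TZVP//B3LYP-D3(BJ)/def2-SVP in the gas phase. Set beside the level of the geometries, going from B3LYP-D3(BJ)/def2-SVP to ωB97M-V/def2-TZVP//B3LYP-D3(BJ)/def2-SVP, in electronic energy in the gas phase, raises the barrier, counted from the minimum at the reactant end of the path, by 4.7 kcal/mol.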